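Question: for the rearrangement `C[n:2]1o[c:6](N)[cH:3][c:5]1=[O:4]>>C[N:2]1O[C:6]1(N)[CH:3]=[C:5]=[O:4]`, how high is the barrier, how long are the two changing bonds at the saddle point, and where on the path does that saddle point lie?

The forecaster could see the drawn structures, the bonds that change, the method and the medium; it could see no energy, no length and no bond order. The structures say this. The reactant `C[n:2]1o[c:6](N)[cH:3][c:5]1=[O:4]` is a five-membered ring in which N2 carries a methyl group and is bonded to the ring oxygen and to the carbonyl carbon C5. C6 carries an amino group and is bonded to that same ring oxygen and to C3. In the product `C[N:2]1O[C:6]1(N)[CH:3]=[C:5]=[O:4]` the three atoms N2, the ring oxygen and C6 make a three-membered ring, and C3, C5 and O4 stand outside it as a cumulated chain. The bond N2-C6 forms and the bond N2-C5 breaks, and nothing leaves the molecule.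

The forecaster reasoned that the reactant is stabilised by delocalisation from N2 and from the amino group toward the carbonyl group. It thought that the product gives all of this up and takes on a small ring with two heteroatoms and a high-energy cumulated chain. The step should therefore cost much energy, and the saddle point was expected to look like the product. The forecaster judged that the amino group on C6 could help only slightly and that the methyl group would be a spectator. From this it expected a high barrier. It pictured N2-C5 as clearly stretched at the saddle point, and it expected N2-C6 to be largely made though still beyond a normal single bond.

Now the computed geometry, taken bond by bond. The reacting atoms form a ring of four atoms at the saddle point, and the vibrational analysis there has a single imaginary frequency of 360i cm-1. The bond being made ends as N2-C6 at 1.44 Å at the product end of the path, and the optimised saddle point has N2-C6 at 1.92 Å at the transition state. On this distance, the forecast of 1.85 Å for N2-C6 is 0.07 Å shorter than the calculated value and counts as a hit. The bond being given up starts as N2-C5 at 1.43 Å at the reactant end of the path, and the saddle point holds N2-C5 at 2.56 Å at the transition state. The forecast of 2.15 Å for N2-C5 is 0.41 Å shorter than the calculated value.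

How far has each bond come? A convention is needed here: charges are IAO charges and bond orders are Wiberg bond orders in the IAO basis, at B3LYP-D3(BJ)/def2-SVP. By that measure N2-C6 stands at 38% of its change in bond order at the transition state, whereas N2-C5 stands at 90% of its change in bond order. In bond order, then, N2-C6 is less far along than the forecaster's "largely made". For the pair, on average the two forming and breaking bonds stand at 64% of their change in bond order. Regarding the place of the saddle point on the path, the blind forecast that the transition state would be late holds: the saddle point is late.

The energies remain, and they also need their convention: unless something else is named, an energy here is an electronic energy at ωB97M-V/def2-TZVP on geometries from B3LYP-D3(BJ)/def2-SVP in the gas phase, and a barrier is counted from the minimum at the reactant end of the path. The two ends of the path are separated by a 45.9 kcal/mol reaction energy in electronic energy between the minima at the two ends of the path at ωB97M-V/def2-TZVP//B3LYP-D3(BJ)/def2-SVP in the gas phase. For the height of the saddle point the calculation finds a 72.5 kcal/mol barrier in electronic energy above the minimum at the reactant end of the path at ωB97M-V/def2-TZVP//B3LYP-D3(BJ)/def2-SVP in the gas phase. Against this value, the blind forecast of 52.0 kcal/mol for the barrier in electronic energy above the minimum at the reactant end of the path at ωB97M-V/def2-TZVP//B3LYP-D3(BJ)/def2-SVP in the gas phase lies 20.5 kcal/mol under the calculated value.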